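`CO[C:7]1=[C:8](c2ccncc2)[CH2:6][C:2](=O)[O:1][CH2:4]1`

C6-C2 and C4-O1 break, and no pair of atoms that starts apart ends up bonded. C6-C8 rises to a double bond, C7-C4 rises to a double bond, O1-C2 rises to a double bond, and C8-C7 drops to a single bond. Written out with labels, for my own later use: `CO[C:7]1=[C:8](c2ccncc2)[CH2:6][C:2](=O)[O:1][CH2:4]1>>CO[C:7]([C:8](c1ccncc1)=[CH2:6])=[CH2:4].O=[C:2]=[O:1]`.

The reactant is `CO[C:7]1=[C:8](c2ccncc2)[CH2:6][C:2](=O)[O:1][CH2:4]1`. Its ring is six-membered, with five carbons and one oxygen, and it is a cyclic ester. Walking round from the ring oxygen: O1 is joined to the carbonyl carbon C2, whose other oxygen stands outside the ring as the carbonyl oxygen. C2 is joined to the methylene carbon C6, and C6 to C8. C8 is double-bonded to C7, C7 is joined to the methylene carbon C4, and C4 is joined back to O1.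

Now the groups. C7 carries a methoxy group, attached through its oxygen. C8 carries a pyridine ring, attached through the ring carbon opposite the ring nitrogen. C6 and C4 each carry two hydrogens, and C2 carries none.

Two molecules come out, and neither keeps the oxygen-containing ring. One is carbon dioxide, `O=[C:2]=[O:1]`, made up of C2, O1 and the old carbonyl oxygen. The other is the diene `[CH2:4]=[C:7](OC)[C:8](=[CH2:6])c1ccncc1`, an open chain of four carbons running C4, C7, C8, C6, with methylene ends at C4 and C6. The methoxy group stays on C7 and the pyridine ring stays on C8, so these two groups end up on the neighbouring inner carbons of the chain. The pyridine ring and the methoxy group come through with their own bonds unchanged.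

As drawn, this reaction is a retro-hetero-Diels-Alder loss of carbon dioxide from a 3,6-dihydro-2-pyranone to a diene; a card of that class is counted over 38 such reactions that we have computed ourselves, each with a path that joins its two ends; all of them start from a 3,6-dihydro-2-pyranone with groups at positions 4 and 5, and have an aryl or hetaryl group as their varied group; the card was counted without this reaction, of which the same holds. At ωB97M-V/def2-TZVP//B3LYP-D3(BJ)/def2-SVP in the gas phase, all energies are electronic; a barrier counts from the minimum at the reactant end of the path. From 43.0 kcal/mol to 48.5 kcal/mol run the middle eight tenths of the card's barriers; their median, 44.5 kcal/mol, is what the card estimates for this reaction. Tried on its own members, each left out in turn, the median of the others misses the calculated barrier by 1.7 kcal/mol on the mean; 71% of these estimates lie within two kcal/mol. This reaction's barrier from the calculation itself is 43.8 kcal/mol. This barrier lies inside the span in which eight of ten of the card's barriers lie. At 0.7 kcal/mol too high, the estimate's miss is smaller than the card's mean error of 1.7 kcal/mol. At the saddle point, for C6-C2 the card's middle eight tenths run from 1.70 Å to 1.78 Å; the median of all, 1.75 Å, is the estimate; the calculated length, 1.69 Å, lies 0.06 Å from it; for C4-O1 the card's middle eight tenths run from 2.17 Å to 2.25 Å; the median of all, 2.22 Å, is the estimate; the calculated length, 2.20 Å, lies 0.02 Å from it. The saddle point is central, judged by how far the bond changes have come.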